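How high is the barrier in this step, and what does its transition state look like: `FC/[C:7](=[O+:5]/[O-:4])[CH2:1]F>>FC/[C:7]([O:5][OH:4])=[CH:1]\F`?

Let us take that in the order a reader of the drawing would, and begin with someone who had the drawing and nothing else. The forecaster could see the structures, the bonds that change, the level, the medium and the question; it could see no number of the calculation.

So read the structures as that reader did. On the left, C7 is double-bonded to O5, O5 bears a formal positive charge, and O4 is bonded to O5 and bears a formal negative charge. C7 also carries two fluoromethyl groups, and C1 is the carbon of one of them, with a fluorine, H1 and a further hydrogen on it. On the right, the former H1 sits on O4, C1 and C7 are joined by a double bond, and O5 is joined to C7 by a single bond. Reading across, H1-O4 forms, H1-C1 breaks, C1-C7 rises to a double bond and C7-O5 drops to a single bond.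

The step drawn here, read from left to right, is a 1,4-shift of a hydrogen from the syn alkyl group of a carbonyl oxide to its end oxygen.

Now follow the reasoning that came from those structures. The forecaster reasoned that the negative charge on O4 would make it a good acceptor for H1. It reasoned that the electron-poor carbon C7 would make H1 somewhat acidic. The fluorine on C1 should add to that acidity, and it should also stiffen the bond that has to break. The other fluoromethyl group was thought to make O4 a slightly poorer base. The forecaster concluded that the fluorines would push the barrier upward.

The transition state came next. The forecaster reasoned that the energy released in forming the alkene and the hydroperoxide would keep the transition state from being late. It concluded that the transition state would be central. The forecaster pictured H1 roughly midway between C1 and O4 and slightly closer to O4. It expected H1-C1 to be clearly stretched, and it expected H1-O4 to be still longer than its final value.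

Now to the calculation, beginning with your first question. The level is ωB97M-V/def2-TZVP//B3LYP-D3(BJ)/def2-SVP in the gas phase and the energies are given in electronic energy, unless something else is named; a barrier is counted from the reactant at its lowest located minimum. For the passage of H1 from C1 to O4 the calculation finds a barrier in electronic energy above the reactant at its lowest located minimum at ωB97M-V/def2-TZVP//B3LYP-D3(BJ)/def2-SVP in the gas phase that comes to 16.8 kcal/mol. The blind forecast of 20.0 kcal/mol for the barrier in electronic energy above the reactant at its lowest located minimum at ωB97M-V/def2-TZVP//B3LYP-D3(BJ)/def2-SVP in the gas phase came out 3.2 kcal/mol too high.

For the step as a whole there is a reaction energy in electronic energy between the separate, relaxed molecules of the two sides at ωB97M-V/def2-TZVP//B3LYP-D3(BJ)/def2-SVP in the gas phase that comes to -21.3 kcal/mol. The path runs in one stage.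

Your second question takes us to the top of that path, where the structure has a single imaginary frequency of 1572i cm-1. Of the stretching of the two forming and breaking bonds in the imaginary mode, H1-O4 makes up 62%.

Take the new bond to H1 now. The path ends with H1-O4 measuring 0.97 Å at the product end of the path, and the saddle point shows H1-O4 measuring 1.36 Å at the transition state. The forecast of 1.25 Å for H1-O4 came out 0.11 Å too short.

Then comes the bond that is given up. The path starts with H1-C1 measuring 1.11 Å at the reactant end of the path, and the saddle point shows H1-C1 measuring 1.35 Å at the transition state. The forecast of 1.31 Å for H1-C1 came out 0.04 Å too short, which counts as a hit.

Lengths are one measure, and the electrons give us another. Bond orders are Wiberg bond orders in the IAO basis and charges are IAO charges, at B3LYP-D3(BJ)/def2-SVP. For H1 the calculation sets a charge of 0.17 e on H1 at the reactant end of the path beside a charge of 0.23 e on H1 at the transition state. The end oxygen has a charge of -0.43 e on O4 at the reactant end of the path beside a charge of -0.37 e on O4 at the transition state. The carbon that holds H1 has a charge of 0.03 e on C1 at the reactant end of the path beside a charge of -0.03 e on C1 at the transition state.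

Now look at the bonds themselves. The two bonds to H1 show a bond order of 0.37 for H1-O4 and a bond order of 0.49 for H1-C1. The two bonds around C7 show a bond order of 1.29 for C1-C7 and a bond order of 1.31 for C7-O5.

That leaves the look of the transition state. H1-O4 has made 42% of its change in bond order, and H1-C1 has made 46% of its change in bond order. H1-C1 and H1-O4 are about equally far along at the transition state. The two forming and breaking bonds have made 44% of their change in bond order on average at the transition state. The blind forecast that the transition state would be central holds: the saddle point is central.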